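Which bonds change in the step `C[C:9](=O)[N:8](C)/[CH:6]=[N:3]/c1cccc(F)c1>>C[C:9](=O)[N:3](c1cccc(F)c1)/[CH:6]=[N:8]/C`, and how high is its barrier? C9-N3 has to be made and C9-N8 has to be broken. The step drawn here, read from left to right, is a 1,3-shift of an acyl group between the two nitrogens of an amidine. The reactant and the product are neutral isomers. In the reactant, the central carbon C6 carries one hydrogen and is bonded to both nitrogens. N8 is joined to C6 by a single bond and bears a methyl group and the acetyl group, whose carbonyl carbon is C9; C9 also bears its oxygen and a methyl group. N3 is joined to C6 by a double bond and bears a phenyl ring, with a fluorine meta to the ring carbon bonded to N3. The atoms C9, N8, C6 and N3 form an open chain of four, with no bond between C9 and N3. In the product, N3 bears the acetyl group through the new C9-N3 bond, beside the fluorophenyl ring and C6, and N8 is left with its methyl group and C6. N8-C6 rises to a double bond, and C6-N3 drops to a single bond. Electronic energies in the gas phase, barriers from the reactant at its lowest located minimum; both levels on geometries from B3LYP-D3(BJ)/def2-SVP. -0.6 kcal/mol: by so much this step's barrier moves from B3LYP/def2-SVP, 39.5 kcal/mol, to B3LYP-D3(BJ)/def2-SVP, 38.9 kcal/mol. Among the 76 steps of its class computed alike the median move is -0.2 kcal/mol; between -1.0 kcal/mol and +0.7 kcal/mol lie eight of ten: this step lies inside that span. The class's median move is small, -0.2 kcal/mol, so it is the allowance that counts; for a next step computed alike expect the barrier at B3LYP-D3(BJ)/def2-SVP within 0.9 kcal/mol of its barrier at B3LYP/def2-SVP plus the class's median: it held in eight of ten or more of these steps. Taken as it is, this step's barrier at B3LYP/def2-SVP misses the one at B3LYP-D3(BJ)/def2-SVP by 0.6 kcal/mol; with the median added it reads 39.3 kcal/mol and misses by 0.4 kcal/mol: within the allowance. This step belongs to the 76 steps counted.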